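In `c1coc(C[S:8][O:4][CH2:3][C:9]#[CH:1])n1>>c1coc(C[S@:8]([CH:1]=[C:9]=[CH2:3])=[O:4])n1` the bond to make is C1-S8 and the bond to break is C3-O4. The step drawn here, read from left to right, is a [2,3]-sigmatropic rearrangement of a propargylic sulfenate to an allenyl sulfoxide.

The reactant is a neutral open-chain sulfenate with a heterocycle at one end. Its sulfur, S8, carries two single bonds: one to O4 and one to an unlabelled methylene carbon. That methylene links S8 to the ring carbon standing between the oxygen and the nitrogen of an oxazole, a five-membered ring of three carbons, one oxygen and one nitrogen. The oxazole and its methylene link carry no labels and are drawn unchanged on both sides of the arrow. On the other side of S8 lies the propargylic chain: O4 is singly bonded to C3, a methylene carbon with two hydrogens; C3 is singly bonded to C9; C9 bears no hydrogen and is triply bonded to C1; C1 is the alkyne terminus with one hydrogen. So the reacting atoms run as an open chain S8, O4, C3, C9, C1, and its two ends, S8 and C1, are unbonded in the reactant. At the saddle point these atoms form a ring of five atoms.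

In the product, C1-S8 is the new bond, and C1 bears S8, one hydrogen and a double bond to C9, as C1-C9 goes from triple to double. C9-C3 rises to a double bond, which gives C9 its two double bonds and leaves C3 a terminal methylene that has lost O4. O4-S8 rises to a double bond, so S8 now bears O4, C1 and the methylene of the oxazole, and it is drawn with a defined configuration.

In this class one molecule passes through the saddle point; level, geometries and harmonic frequencies: B3LYP-D3(BJ)/def2-SVP, gas phase; both barriers count from the reactant at its lowest located minimum. Vibrations keep half a quantum each even at absolute zero: the zero-point energy; its change on the way to the saddle point goes into the barrier. This reaction's barrier: 21.0 kcal/mol in electronic energy, 19.6 kcal/mol with zero-point energy; the correction is -1.4 kcal/mol. 66 reactions counted for the class: a median correction of -1.5 kcal/mol, four in five between -1.8 kcal/mol and -1.3 kcal/mol. Among these reactions a correction of -1.5 kcal/mol brought the electronic barrier to the one with zero-point energy, within a margin of 0.3 kcal/mol, in at least four cases in five. Here: 19.5 kcal/mol with the median correction, 19.6 kcal/mol by the calculation: 0.1 kcal/mol apart, inside the margin.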